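What does exchanging the 2-furyl group for the 3,5-difluorophenyl group do to the barrier and the transition state of this ring closure between a diene and an aldehyde? For the 2-furyl member the reaction is drawn as `C/[CH:3]=[CH:9]/[CH:4]=[CH2:2].c1coc(C[CH:7]=[O:6])c1>>C[C@@H:3]1[CH:9]=[CH:4][CH2:2][C@@H:7](Cc2ccco2)[O:6]1`, and the 3,5-difluorophenyl member uses the aldehyde `[O:6]=[CH:7]Cc1cc(F)cc(F)c1` in its place. In the diene, C3 carries a methyl group and C2 is an unsubstituted methylene end. The aldehyde carbon C7 carries one hydrogen and a methylene group, and that methylene carries the ring. One methylene lies between the ring and C7, so the change sits not on a reacting atom but on a neighbour of one. C2-C7 and C3-O6 form in the same step, C7-O6, C2-C4 and C3-C9 drop to single bonds and C4-C9 rises to a double bond.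

From these structures one would expect only inductive and through-space effects to reach C7. The forecaster reasoned that the 3,5-difluorophenyl group would pull density from C7 and ease attack by C2. The forecaster thought that the 2-furyl group could weakly donate and leave C7 marginally less electrophilic. Both effects should be small behind a methylene. The forecaster concluded that the two barriers would be nearly identical, with the 3,5-difluorophenyl member slightly lower.

Energies are given in electronic energy at ωB97M-V/def2-TZVP//B3LYP-D3(BJ)/def2-SVP in the gas phase and a barrier is counted from the separated molecules, unless something else is named. As to the two barriers, the blind forecast that the two barriers would come out about the same does not hold: the barrier in electronic energy above the separated molecules at ωB97M-V/def2-TZVP//B3LYP-D3(BJ)/def2-SVP in the gas phase for the 3,5-difluorophenyl member, 20.6 kcal/mol, is lower than that for the 2-furyl member, 22.3 kcal/mol. The blind forecast of 0.5 kcal/mol for the gap between the two barriers in electronic energy above the separated molecules at ωB97M-V/def2-TZVP//B3LYP-D3(BJ)/def2-SVP in the gas phase came out 1.2 kcal/mol too small. In the calculation, the barrier in electronic energy above the separated molecules at ωB97M-V/def2-TZVP//B3LYP-D3(BJ)/def2-SVP in the gas phase of the 2-furyl member lies 1.7 kcal/mol above that of the 3,5-difluorophenyl member.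

Now each member's transition state, which is exo, with the reacting atoms forming a ring of six atoms. The first bond to ask about is the one at the carbon bearing the methylene; the question then passes to the carbon-oxygen bond at the far end of the diene. By bond order is meant the Wiberg bond order in the IAO basis, at B3LYP-D3(BJ)/def2-SVP. The two members are about the same in the C2-C7 distance, the C3-O6 distance, the mean share of their change in bond order that the two forming bonds have made and the synchronicity, all at the transition state. As for the position along the path, the transition state is central in both members. At the end of the step, the reaction energy in electronic energy between the separate, relaxed molecules of the two sides at ωB97M-V/def2-TZVP//B3LYP-D3(BJ)/def2-SVP in the gas phase for the 3,5-difluorophenyl member, -29.8 kcal/mol, and that for the 2-furyl member, -29.6 kcal/mol, are about the same. Finally, the barrier in electronic energy above the separated molecules at B3LYP-D3(BJ)/def2-SVP in the gas phase for the 3,5-difluorophenyl member, 15.1 kcal/mol, is lower than that for the 2-furyl member, 17.8 kcal/mol.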